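Which groups sit on or next to the reacting atoms? The step as drawn is `C[C:4]#[N+:5][O-:9].C/[N:2]=[CH:3]/CC(F)(F)F>>C[C:4]1=[N:5][O:9][C@@H:3](CC(F)(F)F)[N:2]1C`. A methyl group sits on C4 in one partner and a methyl group sits on N2 in the other. C3 carries a hydrogen and a methylene, and that methylene bears the trifluoromethyl group.

As drawn, from left to right, this step is a 1,3-dipolar cycloaddition of a nitrile oxide to an imine.

What is each molecule? On the left stands the nitrile oxide `C[C:4]#[N+:5][O-:9]`, in which C4 is triple-bonded to N5, N5 bears a formal positive charge and O9 bears a formal negative charge. Beside it stands the imine `C/[N:2]=[CH:3]/CC(F)(F)F`, with its double bond between N2 and C3. On the right stands one molecule, `CC1=NO[C@@H](CC(F)(F)F)N1C`, whose five-membered ring holds three heteroatoms, two of them nitrogen and one oxygen.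

Which bonds are new, and which are gone? The new bonds join the two ends of the chain C4, N5, O9 to the two ends of N2-C3: C4-N2 forms and O9-C3 forms. No bond is drawn as lost outright. C4-N5 drops to a double bond, and N2-C3 drops to a single bond.

What else differs between the two sides as drawn? The formal charges on N5 and O9 are absent from the product. C3 there carries four different groups and is drawn with one configuration.

Both reaction energies are taken between the separate, relaxed molecules of the two sides, the reactant side's energy being taken off the product side's; in this class two molecules become one; geometries, harmonic frequencies and energies are all computed at B3LYP-D3(BJ)/def2-SVP in the gas phase; each species counts as an ideal gas at 1 atm, 298.15 K. In electronic energy the reaction energy is -41.1 kcal/mol, in free energy -24.4 kcal/mol: this step's correction comes to +16.7 kcal/mol. By itself the entropy term is +13.7 kcal/mol: of two molecules' translation and rotation only one molecule's is left in the product; the rest of the correction, +3.0 kcal/mol, is zero-point energy and thermal enthalpy. Whatever the class, over 22,021 computed steps in which two molecules become one, the largest with 28 non-hydrogen atoms, the corrections have their median at +18.1 kcal/mol; +16.1 kcal/mol to +19.7 kcal/mol holds four in five; so a step of no known class is estimated by its electronic reaction energy plus 18.1 kcal/mol, with 2.0 kcal/mol as the margin. That margin comes from the classes counted, most of them cycloadditions, and does not hold for every class: many steps that join two molecules add only about 15 kcal/mol. For the 74 steps counted in this class alone the correction has a median of +17.5 kcal/mol and spans +16.3 kcal/mol to +18.8 kcal/mol in four cases of five; the step told here stands inside that range. To estimate the reaction energy in free energy of a further step of this class, add 17.5 kcal/mol to its electronic reaction energy and allow 1.3 kcal/mol, as far as that range reaches from the median; both margins are on the correction between the two kinds of energy, neither on the level's own error. On this step, by the count of molecules alone, -41.1 kcal/mol plus 18.1 kcal/mol gives -23.0 kcal/mol, 1.4 kcal/mol from the computed -24.4 kcal/mol: inside the count's margin of 2.0 kcal/mol. By the class's rule the estimate is -41.1 kcal/mol plus 17.5 kcal/mol, or -23.6 kcal/mol: a gap of 0.8 kcal/mol to the computed -24.4 kcal/mol, inside that rule's margin of 1.3 kcal/mol; on this step the class's rule is the closer of the two.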